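`c1ccc(N2CCN(c3nc4c[c:1]([Br:3])ccc4o3)CC2)cc1.[Cu:4]<-1([N:2]2CCCC2=O)<-[n]2ccccc2-c2[n]1cccc2`

Start with the bonds that form and break, and look at the step that holds them, where an aryl bromide, a benzoxazole carrying Br3 at C1 of its benzene ring and a phenylpiperazine on the ring carbon between its oxygen and nitrogen, meets a copper complex: `c1ccc(N2CCN(c3nc4c[c:1]([Br:3])ccc4o3)CC2)cc1.[Cu:4]<-1([N:2]2CCCC2=O)<-[n]2ccccc2-c2[n]1cccc2>>[Cu:4]<-1([c:1]2ccc3c(c2)nc(o3)N2CCN(CC2)c2ccccc2)([Br:3])(<-[n]2ccccc2-c2cccc[n]21)[N:2]1CCCC1=O`. In the drawing Cu4-C1 and Cu4-Br3 form while C1-Br3 breaks. What happens here is the cleavage of an aryl-halogen bond at a neutral copper complex, an oxidative addition. What sits on the metal? In the starting complex Cu4 bears bipyridine and a deprotonated pyrrolidinone. Within that pyrrolidinone, N2 is the ring nitrogen bonded to the carbonyl carbon. The origin of energies and coordinates is OrbMol v2 (a neural network potential). And how do you read the bonds from bipyridine? An arrow in the drawing is a bond whose two electrons come from the ligand. Where does the aryl bromide stand? The two molecules make up a single complex at the start. At the start the aryl halide lies beside the complex and is not bound to Cu4, so the barrier holds its whole approach. Which spin state applies? All three points were computed with paired spins, as a singlet.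

The forecaster was given the structures, the type of step, the method and a remark on the start, but no number. The forecaster saw Cu4 as an electron-rich centre, fed by the anionic N2 and by the bipyridine, and judged it about as favourable as this metal gets for the step, though reaching the oxidised state stayed costly because the d-shell held its electrons tightly. It reasoned that the benzoxazole ring made C1 only mildly electron-poor, for the amino group on that ring donated back, while the weak bond to Br3 helped and C1 met the metal with no neighbouring groups in its way. It pictured a concerted saddle point with the metal inserting into C1-Br3, and a loosely held start that gained little yet still had to pay for bending the complex and stretching that bond. The end struck it as a crowded species in which the new Cu4-C1 and Cu4-Br3 bonds did not fully repay the broken bond and the cost of oxidation, which made the step uphill. It also judged the saddle point fairly late, with Cu4-C1 almost formed.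

Now turn to the calculation. OrbMol v2 approximates ωB97M-V/def2-TZVPD, and a small network taught at that level on similar steps corrected its electronic energies. What is the reference for the energies? Numbers mean gas-phase electronic energy, measured from the starting form, unless said otherwise. The path passes through a saddle point 35.7 kcal/mol above the start in electronic energy. Just one starting conformer and arrangement of the partners was followed. The same point carries 34.8 kcal/mol as the free energy of activation at 298 K and one atmosphere (low modes after Grimme). The thermal terms were taken from the potential without the correction. And where does the step finish? Counted from the start, the final form is 28.9 kcal/mol higher in electronic energy. In free energy at 298 K, end minus start is 27.8 kcal/mol. That leaves a barrier that comes to 6.8 kcal/mol in electronic energy for the way back.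

What do the bonds look like along the way? C1-Br3 measures 2.26 Å at the saddle point, against 1.90 Å at the start and 2.94 Å at the end. At the transition state Cu4-C1 is 2.03 Å, at the end 1.90 Å. Cu4-Br3 goes from 2.36 Å at the transition state to 2.31 Å at the end. Cu4-N2 is 1.96 Å in the transition structure and 1.88 Å at the end. And the angles at the metal? The angle C1-Cu4-Br3 passes from 62° in the transition structure to 88° at the end. The angle N2-Cu4-C1 is 95° in the transition structure and 84° at the end.

How did the forecast fare? The guess of 27.0 kcal/mol for the barrier in electronic energy came out 8.7 kcal/mol too low. The forecast of 9.0 kcal/mol for the end minus the start in electronic energy turned out 19.9 kcal/mol too low. And its geometry? The forecast of 1.98 Å for Cu4-C1 in the transition structure turned out 0.05 Å too short. For C1-Br3 in the transition state the forecast stood at 2.22 Å, 0.04 Å too short. Only this one step of the cycle was calculated. One nitrogen of the chelating ligand is held only loosely by copper once this step has ended.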